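`N#CC/[CH:1]=[CH:3]/[CH2:4][B:2](Cl)Cl>>N#CC[C@H:1]([CH:3]=[CH2:4])[B:2](Cl)Cl`

`COc1ccc(/[CH:1]=[CH:3]/[CH2:4][B:2](Cl)Cl)cc1>>COc1ccc([C@@H:1]([CH:3]=[CH2:4])[B:2](Cl)Cl)cc1`

Each of the two reactions drawn here, read from left to right, is a 1,3-borotropic shift of an allylboron compound.

Both members share one reacting core: a chain of three carbons, C1, C3 and C4, with C3-C1 drawn as a trans double bond and C4 as a methylene carbon that carries the boron atom B2. B2 holds two chlorine atoms, and both stay on it from reactant to product. The boron changes its carbon, from one end of the chain to the other: B2-C1 forms and B2-C4 breaks. In the same step, C3-C1 drops to a single bond and C4-C3 rises to a double bond. The one group that is changed sits on C1, the atom that gains the bond to boron. In the cyanomethyl member, C1 carries a methylene carbon bearing a cyano group. In the 4-methoxyphenyl member, C1 is attached directly to a benzene ring, with a methoxy group on the ring position opposite that attachment. Each product has a C1 that holds B2, one hydrogen, the changed group and C3. C3 and C4 now form a vinyl group, with C4 as its terminal methylene.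

All barriers here are electronic energies from one level, B3LYP-D3(BJ)/def2-SVP; which barrier is the lower is said only for gaps over 1.0 kcal/mol; a barrier means, for both members, the height above the reactant at its lowest located minimum; the energies in both media rest on the geometries optimised in the gas phase.

In the gas phase the barrier is 24.7 kcal/mol for the cyanomethyl member and 26.3 kcal/mol for the 4-methoxyphenyl member, a gap of 1.6 kcal/mol with the cyanomethyl member as the lower.

For the cyanomethyl member the barrier in a conductor-like polarizable continuum model of acetonitrile is 22.1 kcal/mol, for the 4-methoxyphenyl member it is 23.5 kcal/mol; the gap is 1.4 kcal/mol, and the lower barrier is the cyanomethyl member's.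

With the change of medium the cyanomethyl member's barrier moves by -2.6 kcal/mol and the 4-methoxyphenyl member's by -2.8 kcal/mol; the 4-methoxyphenyl member's barrier less the cyanomethyl member's makes a gap of +1.6 kcal/mol before the change and of +1.4 kcal/mol after, a move of 0.2 kcal/mol.

Over 130 counted pairs, made of 95 reactions of this class, a gap moves by 0.3 kcal/mol in the median where a barrier moves by 2.6 kcal/mol (sizes alone), and by 0.5 kcal/mol or less in eight pairs of ten; where the gap is called in the gas phase, in 88 pairs, the order holds in the conductor-like model of acetonitrile in 82, turns in none and is too close to call in 6; the count takes in this pair too.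

As for a further pair of this class, the estimate of the gap in the conductor-like model of acetonitrile is the gap in the gas phase, to within 0.5 kcal/mol in eight cases of ten; against a gap's 0.3 kcal/mol, a barrier's own median move is 2.6 kcal/mol: twice as much or more; these numbers leave aside how near the continuum model comes to the truth.

With 0.2 kcal/mol, the move of this pair's gap lies within the allowance of 0.5 kcal/mol; the cyanomethyl member has the lower barrier in the gas phase and in the conductor-like model of acetonitrile alike: the order holds.

How often such an estimate holds was counted on some computed cases of the class; for further cases it may hold less often.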